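The question is which bonds change in `CO[C:4]1=[CH:10][C@@H:7]2[C:11](=O)[O:5][C@H:6]1[C:9](SC)=[C:8]2C>>CO[c:4]1[cH:10][cH:7][c:8](C)[c:9](SC)[cH:6]1.O=[C:11]=[O:5]` and what barrier the step has.

As drawn, from left to right, this step is a retro-Diels-Alder loss of carbon dioxide from the bicyclic adduct of a 2-pyrone and an alkyne.

C7-C11 and C6-O5 have to break, and no bond between atoms that are still apart has to be made. The reactant is a bicyclic lactone with bridgeheads C7 and C6, each bearing one hydrogen. Three bridges join them: C10 and C4, with C10-C4 drawn double; C8 and C9, with C8-C9 drawn double; and the lactone bridge, in which C11 carries the carbonyl oxygen and is single-bonded to O5. C4 bears the methoxy group, C8 the methyl group, C9 the methylsulfanyl group and C10 a hydrogen. Breaking C7-C11 and C6-O5 removes the lactone bridge, and the six carbons C4, C10, C7, C8, C9 and C6 remain as a new benzene ring, where C7 and C6 now bear a hydrogen and their two ring bonds alone. The departing bridge is carbon dioxide, in which O5-C11 rises to a double bond.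

Electronic energies in the gas phase, barriers from the reactant at its lowest located minimum; both levels on geometries from B3LYP-D3(BJ)/def2-SVP. This step's barrier is 18.4 kcal/mol at B3LYP/def2-SVP and 18.0 kcal/mol at B3LYP-D3(BJ)/def2-SVP: it moves by -0.4 kcal/mol. Its class, 357 steps computed alike, has a median of -0.4 kcal/mol for that change, with eight of ten from -0.7 kcal/mol to -0.1 kcal/mol: this step lies inside that span. For a next step of this class computed alike, add the class's median to its barrier at B3LYP/def2-SVP and allow 0.3 kcal/mol either way for the barrier at B3LYP-D3(BJ)/def2-SVP: in the class itself that held for eight of ten or more of the steps. Taken as it is, this step's barrier at B3LYP/def2-SVP misses the one at B3LYP-D3(BJ)/def2-SVP by 0.4 kcal/mol; the class's median added gives a sum of 18.0 kcal/mol, 0.0 kcal/mol away: within the allowance. This step is itself among the 357 steps counted.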